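Begin with the rings, the first step in answering your question of how these two amides turn. Case A, `[C:2](F)([C:1](=[O:3])[NH:4][c:5]1sc(nn1)-c1n(C)c(cn1)[N+](=O)[O-])(F)F`, joins an imidazole ring to a thiadiazole ring by a single bond between ring carbons. The imidazole carries a nitro group, and its methylated nitrogen stands between the carbon holding that nitro group and the carbon joined to the thiadiazole. In the thiadiazole, sulfur lies between the ring carbons, and C5 holds the amide nitrogen N4. Case B, `[CH3:9][N:11]([c:7]1cc(CN2CCCC2)c(c(c1)CN1CCCC1)O)[C:10](=[O:12])[c:8]1ccccc1`, has a central benzene ring with a hydroxyl group between two methylene links, each ending at the nitrogen of a pyrrolidine ring. Across the ring from the hydroxyl, C7 holds the amide nitrogen N11, and a phenyl ring sits on the carbonyl carbon C10 through C8.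

A neural network potential named OrbMol v2 yielded both geometries and energies. At the moving part the two drawings share one pattern: a carbonyl carbon bonded to a nitrogen that holds an aromatic ring. The step, each time, is a rotation about the bond from carbon to nitrogen of an N-aryl amide. The partners differ there: N4 holds H4 and C1 holds a trifluoromethyl group, whereas N11 holds the methyl carbon C9 and C10 holds the phenyl ring. The molecules differ in more than the groups beside the axis. To read either turn, look along the amide bond and ask which nitrogen partner shares a side with the carbonyl oxygen.

C5 and H4 of case A trade places: C5 is on the side of O3 in the starting form, H4 in the final form. C1-N4 of case A moves from 1.36 Å through 1.44 Å at the top of the barrier to 1.37 Å. The group joined through C5-N4 of case A turns as well, and C1-C2 of case A turns as well on the way. Gas-phase electronic energy is meant, counted from the starting minimum. The turn takes a climb of 19.7 kcal/mol to the saddle point for case A. Each barrier comes from one starting conformer only. The second minimum of case A sits 8.9 kcal/mol above the first. OrbMol v2 aims to copy ωB97M-V in def2-TZVPD.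

Now read the second drawing the same way, with the methyl carbon in the place H4 held. In the starting form C9 of case B stands on the side of O12, and in the final form C7 does. At the top of the barrier C10-N11 of case B comes to 1.45 Å; it is 1.37 Å in the starting form and 1.38 Å in the final form. The group joined through C10-C8 of case B turns as well, and a turn about N11-C7 of case B comes with the motion. The turn here passes over a 13.9 kcal/mol barrier for case B. Each molecule has a single located transition state here, and others may exist. The step of case B ends 4.7 kcal/mol above its start. Case B passes over a barrier 5.8 kcal/mol lower than that of case A.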